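At the reactant end of the path stand two molecules, the sulfide `CSC(F)(F)F` and the peracid `O=C(OO)c1cccc([N+](=O)[O-])c1`. Drawn with labels, the reaction is `C[S:3]C(F)(F)F.O=[N+]([O-])c1cccc([C:5](=[O:9])[O:8][OH:6])c1>>C[S@@:3](C(F)(F)F)=[O:6].O=[N+]([O-])c1cccc([C:5]([OH:9])=[O:8])c1`

As drawn, from left to right, this step is an oxidation of a sulfide or thiophene at sulfur by a peracid.

S3 carries a methyl group and a trifluoromethyl group and has no bond to oxygen. The peracid has a benzene ring with a nitro group and, meta to it, a chain of atoms: C5 bears O9 as a carbonyl oxygen and is joined through O8 to O6, and O6 holds H6. The atom to follow is O6: it starts out bonded to O8 and H6 and finishes on S3 alone. Reading across the arrow, H6 ends up on O9. Two bonds form, S3-O6 and H6-O9. Two break, O6-O8 and O6-H6. In the acid group O8-C5 rises to a double bond and C5-O9 drops to a single bond. The two products are the sulfoxide `C[S@:3](=[O:6])C(F)(F)F` and the carboxylic acid `O=C(O)c1cccc([N+](=O)[O-])c1`. The methyl and trifluoromethyl groups stay on S3 throughout, and the ring and its nitro group come through the drawing unaltered.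

What a synthetic chemist wants from this drawing is the height of the climb, its position, and the order in which the four bonds move. One word on the calculation. The level is B3LYP-D3(BJ)/def2-SVP in the gas phase and the energies are given in electronic energy, unless something else is named; a barrier is counted from the complex of the two partners. Charges are IAO charges and bond orders are Wiberg bond orders in the IAO basis.

Watch the four bonds around O6 and O9: S3-O6, H6-O9, O6-H6 and O6-O8. 26% into the stretch of the path in which the bonds change, the electronic energy at B3LYP-D3(BJ)/def2-SVP in the gas phase stands at 14.7 kcal/mol above the complex of the two partners; S3-O6 is 2.28 Å long (bond order 0.24), H6-O9 is 1.67 Å long (0.12), O6-H6 is 1.00 Å long (0.73), O6-O8 is 1.65 Å long (0.72).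

Where does the transition state lie? The transition state comes at 49% of the stretch of the path in which the bonds change, and judged by how far the bond changes have come, the transition state is early. The path runs in one stage.

How high is that saddle point? In the calculation the climb comes out as a barrier of 17.8 kcal/mol in electronic energy above the complex of the two partners at B3LYP-D3(BJ)/def2-SVP in the gas phase. A second computed figure stands beside it, a barrier of 24.6 kcal/mol in electronic energy above the complex of the two partners at ωB97M-V/def2-TZVP//B3LYP-D3(BJ)/def2-SVP in the gas phase.

Which bonds have come further at the transition state? S3-O6 is further along than O6-H6 at the transition state, and O6-O8 is further along than O6-H6 at the transition state.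

Do the four bonds change together or one after the other? Along the path S3-O6 changes before O6-H6, and along the path O6-O8 changes before O6-H6. Along the path H6-O9 and O6-H6 change together.

Now turn to H6 and its two oxygens, O6 and O9. 99% into the stretch of the path in which the bonds change, the electronic energy at B3LYP-D3(BJ)/def2-SVP in the gas phase stands at 9.4 kcal/mol below the complex of the two partners; S3-O6 is 1.64 Å long (bond order 1.07), H6-O9 is 1.04 Å long (0.64), O6-H6 is 1.51 Å long (0.21), O6-O8 is 2.26 Å long (0.04).

At 99% of that stretch the path is not yet at its end: the energy there lies 27.8 kcal/mol above the minimum at the product end of the path. The calculation arrives at a reaction energy in electronic energy between the minima at the two ends of the path at B3LYP-D3(BJ)/def2-SVP in the gas phase that comes to -37.2 kcal/mol. The def2-SVP basis is too small for the bonds of oxidised sulfur. This step's reaction energy is better taken from ωB97M-V/def2-TZVP, which on the same geometries gives -47.1 kcal/mol.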